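`Clc1ccc(/[CH:8]=[S+:9]/[O-:2])cc1.c1coc([C:5]#[CH:4])c1`

The ring of atoms in which the bonds change has five members at the saddle point, C8, S9 and O2 from one molecule and C4 and C5 from the other, and the reaction as drawn is `Clc1ccc(/[CH:8]=[S+:9]/[O-:2])cc1.c1coc([C:5]#[CH:4])c1>>Clc1ccc([C@@H:8]2[S:9][O:2][CH:4]=[C:5]2c2ccco2)cc1`. As drawn, from left to right, this step is a 1,3-dipolar cycloaddition of a sulfine (a thiocarbonyl oxide) to an alkyne.

The sulfine on the left is an open chain of three atoms. C8 carries one hydrogen and a para-chlorophenyl group and is double-bonded to S9, and S9 carries O2. As drawn, S9 has a formal plus charge and O2 a formal minus charge, and the molecule as a whole is neutral. The partner is a terminal alkyne. C4 is the end carbon and carries one hydrogen. C5 is the inner carbon, joined by a triple bond to C4 and by a single bond to a furan ring, at the ring carbon next to the furan oxygen. The furan ring and the chlorophenyl ring are drawn the same on both sides of the arrow.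

Two bonds form. C8-C5 joins the carbon of the sulfine to the inner alkyne carbon, the one with the furan on it. O2-C4 joins the oxygen of the sulfine to the end alkyne carbon, the one with the hydrogen. C8-S9 drops to a single bond, and C5-C4 drops to a double bond.

The product is a five-membered ring with sulfur and oxygen side by side and one carbon-carbon double bond in it. C8 is now a stereocentre, drawn as one mirror form, bearing its hydrogen, the chlorophenyl group, S9 and C5. C4 bears O2 and its hydrogen, C5 bears the furan, and both formal charges are gone.

Both barriers count from the separated molecules, at B3LYP-D3(BJ)/def2-SVP in the gas phase, with geometries and harmonic frequencies of that level; in this class two molecules meet at the saddle point. The energy that vibrations keep at absolute zero, the zero-point energy, differs between starting point and saddle point: that difference is added. A correction of +0.8 kcal/mol leads from 7.8 kcal/mol in electronic energy to 8.6 kcal/mol with zero-point energy. 615 reactions of the class are counted: their median correction is +1.0 kcal/mol, and four of five run from +0.7 kcal/mol to +1.3 kcal/mol. What to try on a further reaction of the class: add 1.0 kcal/mol, allow a margin of 0.3 kcal/mol; at least four cases in five stayed inside that. 7.8 kcal/mol plus 1.0 kcal/mol makes 8.8 kcal/mol; computed: 8.6 kcal/mol; the gap, 0.2 kcal/mol, lies inside the margin.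

How often such an estimate holds was counted on some computed cases of the class; for further cases it may hold less often.

A basis as small as def2-SVP describes oxidised sulfur poorly. B3LYP-D3(BJ)/def2-SVP puts this step's electronic barrier too low: on the same geometries ωB97M-V/def2-TZVP gives 18.6 kcal/mol.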